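What exactly changes, atom by atom, when this diene meets this thiocarbonyl compound?

Start with the drawing, `[CH2:8]=[CH:7][CH:1]=[CH2:6].C1CC1[C:5](C1CC1)=[S:4]>>C1CC1[C:5]1(C2CC2)[CH2:8][CH:7]=[CH:1][CH2:6][S:4]1`, and look at what sits on the reacting atoms. C5, the thiocarbonyl carbon of `[S:4]=[C:5](C1CC1)C1CC1`, carries two cyclopropyl groups and has no hydrogen, while S4, its double-bonded partner, carries nothing further. In the other molecule, butadiene, `[CH2:8]=[CH:7][CH:1]=[CH2:6]`, the chain runs C8, C7, C1, C6: C8 and C6 are unsubstituted methylene ends, and C7 and C1 are the two inner carbons, each with one hydrogen.

The step drawn here, read from left to right, is a hetero-Diels-Alder reaction of a diene with a thiocarbonyl compound.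

On the product side stands one molecule, `[CH:1]1=[CH:7][CH2:8][C:5](C2CC2)(C2CC2)[S:4][CH2:6]1`, a six-membered ring of one sulfur atom and five carbon atoms. Two new bonds are drawn in it. C8-C5 forms, joining a methylene end to the thiocarbonyl carbon, and C6-S4 forms, joining the other methylene end to sulfur. No bond breaks. C5-S4 drops to a single bond. C8-C7 drops to a single bond, and C1-C6 drops to a single bond. C7-C1 rises to a double bond, the one double bond of the ring.

One set of geometries, optimised at B3LYP-D3(BJ)/def2-SVP, serves both levels; the energies are electronic, in the gas phase; by reaction energy is meant the difference between the separate, relaxed molecules of the two sides.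

At M06-2X/def2-TZVP this step's reaction energy is -29.2 kcal/mol; at ωB97M-V/def2-TZVP it is -31.4 kcal/mol: the reaction energy shifts by -2.2 kcal/mol.

Over 160 counted steps of this class, shifts run from -4.3 kcal/mol to -1.4 kcal/mol in eight cases of ten, with a median of -2.8 kcal/mol; among those counted, this step lies inside that span.

Given a further step of the class, take 2.8 kcal/mol off the value at M06-2X/def2-TZVP, and the result estimates that step's reaction energy at ωB97M-V/def2-TZVP, allowing 1.5 kcal/mol, as far as that span reaches from the median; it is the shift's spread that the margin measures: how near either level comes to the true value is another matter; in this class the margin exceeds half of the median shift (1.5 kcal/mol against 2.8 kcal/mol): eight of ten counted steps shift the same way, by anything from -4.3 kcal/mol to -1.4 kcal/mol, so the rule gives the direction rather than the size.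

This step by the rule: -29.2 kcal/mol less 2.8 kcal/mol comes to -32.0 kcal/mol; the value computed at ωB97M-V/def2-TZVP is -31.4 kcal/mol, 0.6 kcal/mol away, inside the margin; if the 2.8 kcal/mol is left out, the gap comes to 2.2 kcal/mol.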